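In the reaction as drawn, `CC(C)(C)/[N:7]=[CH:8]/[CH:1]=[CH:3]\[O:2][C:4](C)=O>>CC(C)(C)[N:7]([C:4](C)=O)/[CH:8]=[CH:1]\[CH:3]=[O:2]`, a tert-butyl group sits on N7 and an acetyl group sits on O2. The step drawn here, read from left to right, is a 1,5-shift of an acyl group from oxygen to nitrogen. The reactant is an enol acetate and an imine in one chain: O2 joins the acetyl carbon C4 to the vinyl carbon C3, C3 carries a double bond to C1, C1 is joined by a single bond to C8, and C8 carries a double bond to N7. At C4 stand a methyl group and a carbonyl oxygen, and C8, C1 and C3 each carry one hydrogen. N7 in the reactant has two partners, C8 and the central carbon of the tert-butyl group. The product is an amide and an aldehyde in one chain: N7 holds the acetyl group, the tert-butyl group and C8, and O2, bound to C3 alone, is the aldehyde oxygen. N7-C4 forms and O2-C4 breaks, as C4 passes from O2 to N7. Along the chain, N7-C8 drops to a single bond, C8-C1 rises to a double bond, C1-C3 drops to a single bond, and C3-O2 rises to a double bond. Electronic energies in the gas phase are used throughout; each reaction energy is taken between the reactant and the product, each at its lowest located minimum; the two levels differ in how the energy is computed, not in the structures: the geometries are those of B3LYP-D3(BJ)/def2-SVP. At B3LYP-D3(BJ)/def2-SVP this step's reaction energy is -2.2 kcal/mol; at B3LYP-D3(BJ)/def2-TZVP it is 0.9 kcal/mol; the shift is +3.1 kcal/mol; the two levels give the reaction energy opposite signs. Within the class, over 156 counted steps, the median shift is +1.5 kcal/mol, with eight of ten between +0.6 kcal/mol and +2.4 kcal/mol; this step is among those counted and lies over that span. On a further step of the class, add 1.5 kcal/mol to its reaction energy at B3LYP-D3(BJ)/def2-SVP to estimate the one at B3LYP-D3(BJ)/def2-TZVP; 0.9 kcal/mol is the margin, that span's farthest reach from its median; the margin is on the shift between the two levels alone, not on how accurate either level is. Worked on this step, -2.2 kcal/mol plus 1.5 kcal/mol makes -0.7 kcal/mol, where B3LYP-D3(BJ)/def2-TZVP gives 0.9 kcal/mol, a gap of 1.6 kcal/mol, outside the margin.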